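I start with what the forecaster could see: the structures, the bonds that change, the level and the medium. It could see no number of the calculation. So I read the structures as it read them. Here is the step as drawn: `C[N:8]([SiH3:5])[C:2](OC1CC1)=[O:9]>>C/[N:8]=[C:2](\OC1CC1)[O:9][SiH3:5]`.

As drawn, from left to right, this step is a 1,3-shift of a silyl group from nitrogen to oxygen.

I go through the left side atom by atom. N8 is bonded to a methyl group, to Si5 and to C2. C2 is double-bonded to O9 and single-bonded to the oxygen that carries the cyclopropyl group. On the right side, Si5 is bonded to O9 and N8 is double-bonded to C2. Si5-O9 forms. Si5-N8 breaks. N8-C2 rises to a double bond. C2-O9 drops to a single bond. No bond of the cyclopropyl ring changes. The methyl group stays on N8. That is my reading of the drawing, and I commit to it.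

Now the forecaster's reasoning. The forecaster pictured silicon briefly bound to both nitrogen and oxygen. The forecaster reasoned that silicon would tolerate this bridge because it could expand its coordination. The forecaster thought that the oxygen lone pair could reach silicon without much distortion. The forecaster argued that the oxygen bearing the cyclopropyl group would make O9 more basic and help it capture silicon. The forecaster judged that the bridging arrangement would be the main cost. The forecaster concluded with one figure for the barrier.

Then it turned to the shape of the saddle point. The forecaster reasoned that silicon moved between two electronegative first-row atoms, and mistakenly assumed similar bond strengths, though Si-O bonds are generally much stronger than Si-N bonds. On that premise, the step should be close to thermoneutral. It expected the transition state to lie near the middle of the path. The forecaster inferred a length for each partial bond from the lengths it assumed at the two ends.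

Now I turn to the calculation, and energies come first. I fix the convention: energies are given in electronic energy at ωB97M-V/def2-TZVP//B3LYP-D3(BJ)/def2-SVP in the gas phase, unless something else is named, and a barrier is counted from the reactant at its lowest located minimum. I compare the two sides of the step. The calculation has a reaction energy of 11.0 kcal/mol in electronic energy between the separate, relaxed molecules of the two sides at ωB97M-V/def2-TZVP//B3LYP-D3(BJ)/def2-SVP in the gas phase. At this level, the step is further uphill than the forecaster's guess of close to thermoneutral.

Next I ask what a continuum medium does to the climb. Going from the gas phase to the SMD (solvation model based on density) continuum model of acetonitrile at B3LYP-D3(BJ)/def2-SVP, in electronic energy, moves the barrier, counted from the reactant at its lowest located minimum, by 0.5 kcal/mol, which counts as about the same. Going from the gas phase to the SMD (solvation model based on density) continuum model of toluene at B3LYP-D3(BJ)/def2-SVP, in electronic energy, moves the barrier, counted from the reactant at its lowest located minimum, by 0.2 kcal/mol, which counts as about the same.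

Now the height itself, level by level. Here the barrier in electronic energy above the reactant at its lowest located minimum in the gas phase, always with the saddle point and the minima on both sides as optimised at B3LYP-D3(BJ)/def2-SVP, comes to 20.0 kcal/mol at B3LYP-D3(BJ)/def2-SVP, 17.4 kcal/mol at B3LYP/6-31G(d), 18.5 kcal/mol at B3LYP-D3(BJ)/6-31G(d), 16.8 kcal/mol at PBE0-D3(BJ)/def2-TZVP and 17.2 kcal/mol at ωB97M-V/def2-TZVP. The blind forecast of 23.0 kcal/mol for the barrier in electronic energy above the reactant at its lowest located minimum at ωB97M-V/def2-TZVP//B3LYP-D3(BJ)/def2-SVP in the gas phase was 5.8 kcal/mol too high.

I move on to the saddle point. It has a single imaginary frequency of 265i cm-1. The path has a single stage.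

I take the breaking bond now. The path opens with Si5-N8 at 1.78 Å at the reactant end of the path. The optimised saddle point has Si5-N8 at 2.03 Å at the transition state. The forecast of 2.05 Å for Si5-N8 was 0.02 Å too long, which counts as a hit.

The forming bond is my next stop. At the saddle point the structure has Si5-O9 at 1.93 Å. The forecast of 2.02 Å for Si5-O9 was 0.09 Å too long, which counts as a hit. The path closes with Si5-O9 at 1.72 Å at the product end of the path.

Distances alone leave me short of the electrons, so I need a measure. I define it here: by bond order is meant the Wiberg bond order in the IAO basis, by charge the IAO charge, at B3LYP-D3(BJ)/def2-SVP. The computed structure has Si5-O9 with a bond order of 0.45 at the transition state and Si5-N8 with a bond order of 0.45. The two bonds at C2 stand as N8-C2 with a bond order of 1.48 and C2-O9 with a bond order of 1.25.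

Charges come next, each atom at both points. Silicon carries 0.76 e on Si5 at the reactant end of the path and 0.80 e on Si5 at the transition state. Nitrogen carries -0.45 e on N8 at the reactant end of the path and -0.39 e on N8 at the transition state. Oxygen carries -0.51 e on O9 at the reactant end of the path and -0.55 e on O9 at the transition state.

What does the motion across the saddle look like? Si5-O9 makes up 54% of the stretching of the two forming and breaking bonds in the imaginary mode, and Si5-N8 makes up 46% of the stretching of the two forming and breaking bonds in the imaginary mode.

How far have the bonds come? Si5-O9 has covered 61% of the way to its product bond order at the transition state. Si5-N8 has covered 49% of the way to its product bond order. The two forming and breaking bonds have made 55% of their change in bond order on average. The calculation also reports a synchronicity of 0.89 at the transition state. The blind forecast that the transition state would be central holds: the transition state is central.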